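Start with the rings. `[N:3]1([CH2:2]CCN(S(=O)(c2ccc(cc2)F)=O)CC[CH2:5]1)[C:6]([CH3:4])=[O:1]` (case A) is built on an eight-membered ring holding two nitrogens, joined to each other on both sides by chains of three carbons. N3 carries an acetyl group, and the other ring nitrogen carries a sulfonyl group whose sulfur is bonded to a benzene ring with fluorine on the opposite carbon. `N(C(=O)CC(C)(C)C)c1[c:7]([C:9](=[O:8])[N:11]2[CH2:12]C([CH2:10]2)OC)c2CCCCc2s1` (case B) has a four-membered ring made of N11 and three carbons, with a methoxy group on the carbon across from N11. Its carbonyl carbon C9 joins that ring to C7 of a thiophene, and the thiophene is fused along one edge to a six-membered carbon ring. Both geometries and energies were obtained with OrbMol v2 (a neural network potential). Each amide nitrogen sits in a ring, flanked by two methylene groups: C2 and C5 on N3, C10 and C12 on N11. In each the step is a turn around the carbon-nitrogen bond in a tertiary amide. At the moving part, C6 carries a methyl group while C9 carries a thiophene carbon, and the ring around the nitrogen has eight atoms in case A and four in case B. Further out, case A has its fluorobenzene sulfonyl group on the far nitrogen, and case B has an acylamino group ending in a tert-butyl group on the thiophene carbon beside C7. These molecules differ in more than the groups next to the axis. At the start C2 of case A stands on the side of O1, and at the end C5 does. The drawing makes C2 and C5 of case A equivalent: the two ends differ only in how the rest is folded. At the start the torsion angle O1-C6-N3-C2 of case A is about 5°, at the saddle point 68°, at the end about -175°. At the start the torsion angle O1-C6-N3-C5 of case A is about -175°, at the transition state -63°, at the end about -5°. At the saddle point both groups on N3 of case A lean toward O1, one on each face of the carbonyl plane. At the start C6-N3 of case A is 1.37 Å, at the saddle point 1.44 Å, at the end 1.37 Å. The total of the bond angles around N3 of case A is 360° at the start, about 340° in the transition structure and 360° at the end. C6-O1 of case A reads 1.20 Å at the saddle point, against 1.22 Å at the start and 1.22 Å at the end. C6-C4 of case A is 1.51 Å at the start, 1.50 Å in the transition state and 1.51 Å at the end. The measure is gas-phase electronic energy, from the starting minimum. The turn passes through a saddle point 17.9 kcal/mol above the start for case A. One starting conformer of each molecule was followed. The same saddle point sets 16.6 kcal/mol for the reverse step of case A. The end of case A lies 1.3 kcal/mol above the start. OrbMol v2 was built to copy ωB97M-V/def2-TZVPD. Now to the thiophene amide, where the carbonyl stands directly on the aromatic ring. The side of O8 of case B is held by C12 at the start and by C10 at the end. C12 and C10 of case B are alike in the drawing, so any gap between the ends comes from the shape of the rest. C9-N11 of case B goes from 1.36 Å at the start to 1.43 Å at the saddle and to 1.36 Å at the end. C9-C7 of case B turns as well on the way. Here the turn meets an 11.0 kcal/mol barrier for case B. The end of case B lies at 0.7 kcal/mol against the start, which counts as level. A single transition state was found per molecule, and others may exist. Now set the two saddle points side by side. From case B to case A the barrier goes up by 6.9 kcal/mol.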